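For the step `o1c(=O)n(C(CC)CC)c2c1ncc(n2)[C:7]#[CH:2].c1cc(ccc1[N:4]=[N+:8]=[N-:5])OC>>c12c(n(C(CC)CC)c(o2)=O)nc(-[c:7]2[n:5][n:8][n:4](-c3ccc(OC)cc3)[cH:2]2)cn1`, how large is the barrier, and how long are C2-N4 and C7-N5 at the saddle point?

The forecaster reasoned that azide and alkyne must both bend away from linearity, and that this distortion would be the main cost of the barrier. The forecaster had the drawings, the changing bonds, the method and what was asked, but no number. The forecaster judged that the electron-poor fused ring would lower the acceptor orbital of the alkyne somewhat. It reasoned that the para-methoxy group would make the azide a slightly better donor. The forecaster expected this matched polarity to trim the barrier a little, but it judged the alkyne only moderately activated. The forecaster pictured the partners stacked in the reactant, and it reasoned that this stabilisation would be added back to the barrier. The forecaster concluded with a single figure for the barrier.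

For the geometry, the forecaster expected the two forming bonds to differ mildly in length. The forecaster argued that N4 would carry the larger donor coefficient as the substituted azide nitrogen. It reasoned that C2 would carry the larger acceptor coefficient as the terminal carbon beta to the electron-poor ring. The forecaster concluded that C2-N4 should be the shorter of the two and C7-N5 the longer.

Read left to right, the step is a cycloaddition of an azide to a terminal alkyne that gives the 1,4-triazole. Two bonds form in this step, C2-N4 and C7-N5. The product carries a new five-membered ring. In the product N4 bears the methoxyphenyl group and C7 bears the fused ring system, while C2 keeps its hydrogen.

Now the energies. The measure is gas-phase electronic energy, from the complex of the two partners. The source of the energies and geometries is OrbMol v2 (a neural network potential). The potential stands in for ωB97M-V/def2-TZVPD. A small network taught on related steps at the potential's target DFT level corrected both geometries and energies. The calculation returns an activation barrier of 26.8 kcal/mol. The blind guess of 21.0 kcal/mol for the barrier turned out 5.8 kcal/mol too low. For the whole step there is a reaction energy of -65.1 kcal/mol, from one end of the path to the other. The two new bonds appear with C2-N4 measuring 1.35 Å in the path's last minimum and C7-N5 measuring 1.36 Å at the path's end. The barrier counts from one arrangement and conformer of the partners, and a lower one may exist.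

How far have the bonds changed at the transition state? Bond orders (Wiberg) and charges come from GFN2-xTB. The forming bonds show a C2-N4 bond order of 0.26 at the saddle and a C7-N5 bond order of 0.23. Among the other bonds, the computed structure has a C2-C7 bond order of 2.53, an N4-N8 bond order of 1.44 and an N8-N5 bond order of 2.11.

That leaves the lengths of the two forming bonds. The saddle point shows C2-N4 of length 2.09 Å. The guess of 2.07 Å for C2-N4 proved 0.02 Å too short. For the other forming bond, the computed structure has C7-N5 at 2.19 Å at the saddle point. The forecast of 2.24 Å for C7-N5 turned out 0.05 Å too long.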